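`[CH:5]#[N+:4][S-:6].c1coc([C:1]2=[CH:9]CCCC2)n1`

The smaller partner is a chain of three heavy atoms. C5 carries one hydrogen and is triply bonded to N4, which bears the formal positive charge, and N4 is joined to S6, which bears the formal negative charge and has no other neighbour. The larger partner is a six-membered carbocycle with one double bond, C1-C9. C1 carries a five-membered ring that holds oxygen and nitrogen, joined through the ring carbon standing between those two atoms. C9 carries a hydrogen, and each of the two alkene carbons also has a methylene group of the carbocycle next to it.

The reaction as drawn is `[CH:5]#[N+:4][S-:6].c1coc([C:1]2=[CH:9]CCCC2)n1>>c1coc([C@@:1]23CCCC[C@@H:9]2[S:6][N:4]=[CH:5]3)n1`.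

The step drawn here, read from left to right, is a 1,3-dipolar cycloaddition of a nitrile sulfide to an alkene.

The drawing fixes which atoms meet: C5 goes to C1, and S6 goes to C9. Two bonds form, C5-C1 and S6-C9. The product holds a new five-membered ring with sulfur and nitrogen in it, fused to the old six-membered carbocycle. In that ring C5 and N4 are joined by a double bond, and C5 keeps its hydrogen. C1-C9 drops to a single bond. C1 ends up with four carbon neighbours, the ring with oxygen and nitrogen among them, while C9 has sulfur, two carbons and a hydrogen around it.

What the drawing leaves open is the path between the two ends, and for that the energies need a common footing. Barriers are counted from the complex of the two partners; unless something else is named they are given in electronic energy, in the gas phase, at B3LYP-D3(BJ)/def2-SVP. Bond orders are Wiberg bond orders in the IAO basis.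

How far apart stand C5 and C1, and S6 and C9, on the way up? At 25% of the stretch of the path in which the bonds change the electronic energy at B3LYP-D3(BJ)/def2-SVP in the gas phase is 16.3 kcal/mol above the complex of the two partners, with C5-C1 at 2.27 Å (bond order 0.21), S6-C9 at 2.80 Å (0.21).

Where does the transition state lie? The transition state comes at 33% of the stretch of the path in which the bonds change. Judged by how far the bond changes have come, the transition state is early. Along the path the bonds change in one stage.

How high is that transition state? The climb to it comes out as a barrier of 17.1 kcal/mol in electronic energy above the complex of the two partners at B3LYP-D3(BJ)/def2-SVP in the gas phase. Beside it stands a barrier of 18.9 kcal/mol in electronic energy above the complex of the two partners at ωB97M-V/def2-TZVP//B3LYP-D3(BJ)/def2-SVP in the gas phase.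

Beyond the top, the atoms to look at are again C5 and C1, and S6 and C9. At 50% of the stretch of the path in which the bonds change the electronic energy at B3LYP-D3(BJ)/def2-SVP in the gas phase is 12.4 kcal/mol above the complex of the two partners, with C5-C1 at 1.89 Å (bond order 0.61), S6-C9 at 2.63 Å (0.53).

At 50% of that stretch the path is not yet at its end: the energy there lies 40.2 kcal/mol above the minimum at the product end of the path.

The whole step has a -27.8 kcal/mol reaction energy in electronic energy between the minima at the two ends of the path at B3LYP-D3(BJ)/def2-SVP in the gas phase. This step's reaction energy is better taken from ωB97M-V/def2-TZVP, which on the same geometries gives -39.2 kcal/mol.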